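`CC(C)(C)O[C:6]1=[C:3](F)[C:1](=[O:8])[C:4](=[O:5])[O:10]1`

Two bonds have to break, O10-C4 and C4-C1, and none has to form between atoms that start out apart: `CC(C)(C)O[C:6]1=[C:3](F)[C:1](=[O:8])[C:4](=[O:5])[O:10]1>>CC(C)(C)O[C:6]([C:3](F)=[C:1]=[O:8])=[O:10].[C-:4]#[O+:5]`.

Reading the left side: `CC(C)(C)O[C:6]1=[C:3](F)[C:1](=[O:8])[C:4](=[O:5])[O:10]1` is a five-membered ring of four carbons and one oxygen. O10 links C4 to C6, C6 carries the tert-butoxy group through its own oxygen, C3 carries the fluorine, and C3 is double-bonded to C6. C1 and C4 are neighbouring carbonyl carbons, O8 on C1 and O5 on C4.

Reading the right side: C4 leaves with O5 as carbon monoxide, `[C-:4]#[O+:5]`, and the remainder is the open chain `CC(C)(C)O[C:6](=[O:10])[C:3](F)=[C:1]=[O:8]`, where C3 still carries the fluorine, C1 still carries O8, and O10 stays on C6. Atom check: the left side loses C4 and O5 and nothing else. C6 goes from ring carbon to ester carbon, with O10 as its carbonyl oxygen and the tert-butoxy group on the other side.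

So the drawing asks for more than the two breaks. C1-C3 rises to a double bond, C3-C6 drops to a single bond, O10-C6 rises to a double bond, and C4-O5 rises to a triple bond. The step drawn here, read from left to right, is a loss of carbon monoxide from a furan-2,3-dione to an alpha-oxoketene. C4 is the one atom common to both breaking bonds.

A word on conventions for these notes: unless something else is named, an energy here is an electronic energy at B3LYP-D3(BJ)/def2-SVP in the gas phase, and a barrier is counted from the minimum at the reactant end of the path. And the bond orders are of Wiberg's kind, in the IAO basis.

Do O10-C4 and C4-C1 break in one go, or does one of them go ahead of the other? Along the path C4-C1 lags behind O10-C4. The path has a single stage.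

Keep an eye on O10-C4 and C4-C1: 50% of the way along the stretch of the path in which the bonds change the electronic energy at B3LYP-D3(BJ)/def2-SVP in the gas phase lies 21.9 kcal/mol above the minimum at the reactant end of the path; O10-C4 measures 2.15 Å (bond order 0.20), C4-C1 measures 2.00 Å (0.42).

Where does the transition state lie? The transition state is reached at 55% of the stretch of the path in which the bonds change.

How high does it stand? The calculation has a barrier in electronic energy above the minimum at the reactant end of the path at B3LYP-D3(BJ)/def2-SVP in the gas phase that comes to 22.0 kcal/mol. Right beside it stands a barrier in electronic energy above the minimum at the reactant end of the path at ωB97M-V/def2-TZVP//B3LYP-D3(BJ)/def2-SVP in the gas phase that comes to 20.5 kcal/mol.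

How far have the two breaking bonds moved by then? At the transition state the two breaking bonds stand, on average, at 72% of their change in bond order; under 40% counts as early and over 60% as late, so it is late; the per cent of the stretch measures something else, the place on the way.

Now the same two bonds at C4: 100% of the way along the stretch of the path in which the bonds change the electronic energy at B3LYP-D3(BJ)/def2-SVP in the gas phase lies 18.7 kcal/mol above the minimum at the reactant end of the path; O10-C4 measures 2.54 Å (bond order 0.06), C4-C1 measures 2.72 Å (0.05).

At 100% of that stretch the path is not yet at its end: the energy there lies 5.1 kcal/mol above the minimum at the product end of the path. The step comes with a 13.6 kcal/mol reaction energy in electronic energy between the minima at the two ends of the path at B3LYP-D3(BJ)/def2-SVP in the gas phase.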